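`c1ccc(-[c:6]2o[cH:5][cH:9][cH:2]2)cc1.N#C[C:4]#[C:3]C#N`

Two bonds to make, C6-C4 and C5-C3, and none to break outright, across `c1ccc(-[c:6]2o[cH:5][cH:9][cH:2]2)cc1.N#C[C:4]#[C:3]C#N>>N#C[C:4]1=[C:3](C#N)[C@H:5]2O[C@:6]1(c1ccccc1)[CH:2]=[CH:9]2`. As drawn, from left to right, this step is a Diels-Alder reaction with an alkyne as the dienophile.

The furan carries a phenyl group on C6, one of the two ring carbons bonded to the ring oxygen; the other, C5, bears a hydrogen. Around the carbon side of the ring, C6 is double-bonded to C2, C2 is singly bonded to C9, and C9 is double-bonded to C5, with one hydrogen each on C2 and C9. That C6, C2, C9, C5 stretch is the diene, and the ring oxygen bridges its two ends. The other molecule is dicyanoacetylene: C4 and C3 are the carbons of the triple bond, and each bears one cyano group. C4 bonds to the diene end with the phenyl group, C3 to the end with the hydrogen.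

Within the old diene, C6-C2 drops to a single bond, C9-C5 drops to a single bond, and C2-C9 rises to a double bond. C4-C3 drops to a double bond. New in the product is a six-membered carbon ring spanned by the oxygen between C5 and C6, which gives an oxygen-bridged bicycle. C6 now bears the phenyl group, the oxygen, C2 and C4; C5 bears its hydrogen, the oxygen, C9 and C3.

Electronic energies in the gas phase, barriers from the separated molecules; both levels on geometries from B3LYP-D3(BJ)/def2-SVP. Between B3LYP-D3(BJ)/def2-SVP and B3LYP-D3(BJ)/def2-TZVP this step's barrier moves by +1.7 kcal/mol: from 11.9 kcal/mol to 13.6 kcal/mol. The class's own record, 78 steps computed alike: a median move of +2.5 kcal/mol, eight of ten from +1.6 kcal/mol to +3.1 kcal/mol: this step lies inside that span. The barrier at B3LYP-D3(BJ)/def2-TZVP of a next step computed alike is estimated by its barrier at B3LYP-D3(BJ)/def2-SVP with the class's median added, give or take 0.9 kcal/mol: in the class itself that held for eight of ten or more of the steps. With nothing added this step's barriers at B3LYP-D3(BJ)/def2-SVP and at B3LYP-D3(BJ)/def2-TZVP lie 1.7 kcal/mol apart; with the median added the sum reads 14.4 kcal/mol and misses by 0.8 kcal/mol: within the allowance. The 78 steps counted do not include this step.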